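`CC(=O)C(=O)O[C-:2]=[NH2+:3].[H][H]`

Question: when `[H][H]` adds across the carbon C2 of `CC(=O)C(=O)O[C-:2]=[NH2+:3]` to give `CC(=O)C(=O)OCN`, how high is the barrier and what does the transition state look like?

On seeing the structures, the forecaster thought of a carbon centre that carries a lone pair and an empty orbital side by side. It reasoned that the nitrogen and, more weakly, the ester oxygen would feed electron density into that empty orbital. Such a centre was expected to react with hydrogen only with difficulty. The forecaster argued that the acyl group on the oxygen should draw some of the oxygen's donation away, and that the barrier should therefore be somewhat reduced. For the geometry, the forecaster pictured a side-on but unsymmetrical approach of the hydrogen molecule, with the lone pair on carbon expected to push into the antibonding orbital of the hydrogen molecule. One hydrogen should then come close to the carbon while Ha would still stand well away. The forecaster thought that the bond between the two hydrogens would be stretched yet still intact, since its breaking should trail the closer carbon-hydrogen contact. From that stretch and that one developed contact the forecaster inferred a transition state midway along the path.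

Now the answer from the calculation. As drawn, two bonds form, C2-Hb and C2-Ha, and one bond, Hb-Ha, breaks; the three reacting atoms make up a ring of three atoms at the transition state. For the names used below, partner A is `CC(=O)C(=O)O[C-:2]=[NH2+:3]`, which bears C2 and N3, and partner B is `[H][H]`, which bears Hb and Ha. In the calculation the path has a single stage, and the saddle point has a single imaginary frequency of 1320i cm-1.

Take the geometry at the saddle point, bond by bond. The optimised structure has C2-Hb measuring 1.18 Å at the transition state, against C2-Hb measuring 1.10 Å at the product end of the path. The other contact to carbon comes out with C2-Ha measuring 1.77 Å at the transition state. The forecast of 1.65 Å for C2-Ha is 0.12 Å shorter than the calculated value and counts as a hit. The hydrogen molecule starts with Hb-Ha measuring 0.76 Å at the reactant end of the path, and the saddle point shows Hb-Ha measuring 1.07 Å at the transition state. On this bond, the forecast of 0.95 Å for Hb-Ha is 0.12 Å shorter than the calculated value and counts as a hit.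

Next, the energy. A word on conventions: unless something else is named, an energy here is an electronic energy at M06-2X/def2-TZVP on geometries from B3LYP-D3(BJ)/def2-SVP in the gas phase, and a barrier is counted from the complex of the two partners. Splitting the climb into the shares of the two partners, the electronic distortion energy of partner B at B3LYP-D3(BJ)/def2-SVP in the gas phase, 22.3 kcal/mol, is larger than that of partner A, 10.5 kcal/mol. The two deformed molecules are then joined by an electronic interaction energy of -1.7 kcal/mol between the two distorted partners at the transition state at B3LYP-D3(BJ)/def2-SVP in the gas phase. Counted from the free molecules, the computed climb is a barrier of 31.2 kcal/mol in electronic energy above the separated molecules at B3LYP-D3(BJ)/def2-SVP in the gas phase. The value asked for in the question is a barrier of 40.8 kcal/mol in electronic energy above the complex of the two partners at M06-2X/def2-TZVP//B3LYP-D3(BJ)/def2-SVP in the gas phase. The blind forecast of 22.0 kcal/mol for the barrier in electronic energy above the complex of the two partners at M06-2X/def2-TZVP//B3LYP-D3(BJ)/def2-SVP in the gas phase lies 18.8 kcal/mol under the calculated value. The whole step ends with a reaction energy of -51.1 kcal/mol in electronic energy between the minima at the two ends of the path at M06-2X/def2-TZVP//B3LYP-D3(BJ)/def2-SVP in the gas phase.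

What remains is the place of the saddle point on the path, which is read from bond orders; the bond orders are of Wiberg's kind, in the IAO basis and the charges are IAO charges, at B3LYP-D3(BJ)/def2-SVP. By this count C2-Hb has covered 71% of the way to its product bond order at the transition state, and C2-Ha has covered 58% of the way to its product bond order. For the bond of the hydrogen molecule, Hb-Ha has covered 74% of the way to its product bond order. Over the set, on average the three forming and breaking bonds stand at 67% of their change in bond order. As to where the saddle point lies, the blind forecast that the transition state would be central does not hold: the transition state is late.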